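Let us begin with what the forecaster could see: the structures on the board, the bonds that change, the level and the medium, and no number of the calculation at all. On the board we have `[CH2:9]=[O+:3][O-:2].c1ccc(S[CH:5]=[CH2:7])cc1>>c1ccc(S[C@H:5]2[CH2:9][O:3][O:2][CH2:7]2)cc1`. The step drawn here, read from left to right, is a 1,3-dipolar cycloaddition of a carbonyl oxide to an alkene. Partner A is `[CH2:9]=[O+:3][O-:2]`, which bears O2, O3 and C9, and partner B is `[CH2:7]=[CH:5]Sc1ccccc1`, which bears C5 and C7. Reading the drawing, the phenylthio group stands on C5, and C7 is the terminal methylene. The product is drawn with a five-membered ring holding an oxygen-oxygen bond. Two bonds form, C9-C5 and O2-C7.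

Let us walk through the reasoning slowly, before any number goes up. The forecaster reasoned that a carbonyl oxide would be a very reactive dipole with a small frontier-orbital gap to the alkene, which would make the intrinsic barrier low. The phenylthio group was thought to make the alkene electron-rich and to polarise it, with C7 as the nucleophilic end. The forecaster mistakenly judged this polarisation matched to the dipole (as drawn, C7 bonds to O2, the dipole's nucleophilic end, and not to the electrophilic C9), and on that premise it expected the barrier to come down further. The forecaster concluded that the saddle point should lie slightly above the separated molecules in electronic energy.

For the geometry, the forecaster reasoned, from the same mistaken premise of a polarity match, that the strongest donor-acceptor interaction would lie in O2-C7, so that bond should be the shorter of the two. C9-C5 should stay longer, since the forecaster thought the sulfur-bearing carbon better able to tolerate a lengthened partial bond. Both forming bonds should stay far from their final single-bond lengths, and the forecaster concluded that a low barrier with a strongly exothermic ring closure would give an early saddle point.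

Now we open the calculation, and we take the energies first. The level is B3LYP-D3(BJ)/def2-TZVP//B3LYP-D3(BJ)/def2-SVP in the gas phase and the energies are given in electronic energy, unless something else is named; a barrier is counted from the separated molecules. We begin with the orbitals of the two partners, where the gap from the HOMO of partner A to the LUMO of partner B at B3LYP-D3(BJ)/def2-SVP, 5.9 eV, is larger than the gap from the HOMO of partner B to the LUMO of partner A at B3LYP-D3(BJ)/def2-SVP, 3.4 eV. Then we write up the cost of reaching the saddle-point shape. The bill opens with 5.3 kcal/mol of electronic energy to distort partner A into its transition-state shape at B3LYP-D3(BJ)/def2-SVP in the gas phase. Next comes 4.0 kcal/mol of electronic energy to distort partner B into its transition-state shape at B3LYP-D3(BJ)/def2-SVP in the gas phase. On the other side of the board we put an electronic interaction energy of -15.0 kcal/mol between the two distorted partners at the transition state at B3LYP-D3(BJ)/def2-SVP in the gas phase. For the whole step, from one side of the arrow to the other, the calculation gives a -57.8 kcal/mol reaction energy in electronic energy between the separate, relaxed molecules of the two sides at B3LYP-D3(BJ)/def2-TZVP//B3LYP-D3(BJ)/def2-SVP in the gas phase.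

How high is the climb itself? From the bound pair, the saddle point stands at a 4.9 kcal/mol barrier in electronic energy above the complex of the two partners at B3LYP-D3(BJ)/def2-TZVP//B3LYP-D3(BJ)/def2-SVP in the gas phase. The same saddle point comes out at a -1.2 kcal/mol barrier in electronic energy above the separated molecules at B3LYP-D3(BJ)/def2-TZVP//B3LYP-D3(BJ)/def2-SVP in the gas phase. The blind forecast of 2.5 kcal/mol for the barrier in electronic energy above the separated molecules at B3LYP-D3(BJ)/def2-TZVP//B3LYP-D3(BJ)/def2-SVP in the gas phase was 3.7 kcal/mol too high. Counted from the separated molecules this barrier is negative: the two first bind to a complex 6.1 kcal/mol below them, and the saddle point still lies below where they started.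

Let us turn from energies to the geometry of that saddle point. It carries a single imaginary frequency of 303i cm-1, and the path has a single stage. We look at the carbon-carbon contact and find C9-C5 at 2.39 Å at the transition state. The forecast of 2.45 Å for C9-C5 was 0.06 Å too long, which counts as a hit. The contact to oxygen comes next, with O2-C7 at 2.27 Å. The forecast of 2.05 Å for O2-C7 was 0.22 Å too short. For scale, we write beside these the closed ring, with C9-C5 at 1.54 Å at the product end of the path and O2-C7 at 1.42 Å.

How far have the bonds come in electronic terms? Bond orders are Wiberg bond orders in the IAO basis and charges are IAO charges, at B3LYP-D3(BJ)/def2-SVP. The saddle point has a C9-C5 bond order of 0.25 at the transition state and an O2-C7 bond order of 0.25. Beside them on the board we note a C5-C7 bond order of 1.64 and a C9-O3 bond order of 1.40. The two forming bonds have made 24% of their change in bond order on average. The blind forecast that the transition state would be early holds: the saddle point is early. For steps of this kind the more reliable ωB97M-V/def2-TZVP puts the reaction energy about 11 kcal/mol lower than B3LYP-D3(BJ)/def2-TZVP does, which would make it about -69 kcal/mol for this step.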